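Which bonds change in the step `CO[c:8]1oc(=O)[cH:6][cH:4][cH:1]1.CS[C:9]#[CH:2]>>CO[C@@:8]12OC(=O)[C@@H:6]([CH:4]=[CH:1]1)[CH:2]=[C:9]2SC`, and where does its computed barrier stand in its class? As drawn, from left to right, this step is a Diels-Alder reaction of a 2-pyrone with an alkyne. C8 of the pyrone carries a methoxy group and is bonded to the ring oxygen, and its neighbour C1 carries a hydrogen. C6, with one hydrogen, stands next to the carbonyl carbon of the ring, and C4 links C6 to C1. The alkyne has a methylthio group on C9 and a hydrogen on C2. Two bonds form: C6-C2 joins the hydrogen-bearing end of the alkyne to the ring carbon beside the carbonyl group, and C8-C9 joins the methoxy-bearing carbon to the sulfur-bearing carbon. C6-C4 and C1-C8 drop to single bonds, and C4-C1 rises to a double bond. C2-C9, a triple bond in the alkyne, is a double bond in the product. The product is bicyclic, with C8 and C6 as bridgeheads linked by three two-atom bridges: C1 and C4, C9 and C2, and the ring oxygen with the carbonyl carbon. The geometries are those optimised in the gas phase, and a solvent model enters by single-point energies on them; barriers are heights above the separated molecules; all barriers rest on electronic energies from B3LYP-D3(BJ)/def2-SVP. This step has a barrier of 15.9 kcal/mol in the gas phase and one of 18.0 kcal/mol in a conductor-like polarizable continuum model of acetonitrile; the shift with the change of medium is +2.1 kcal/mol. In the class as counted, 389 steps, the shift of the barrier has +1.3 kcal/mol as its median and +0.4 kcal/mol to +2.2 kcal/mol as the span of eight in ten; this step is one of the counted; it lies within that span. For a further step that belongs to this class, the barrier in the gas phase plus 1.3 kcal/mol serves as the estimate of the one in the conductor-like model of acetonitrile; the margin on that is 0.9 kcal/mol, the span's greatest distance from the median; what the margin covers is the shift's spread among the counted steps, not a model's error; the margin of this class is larger than half of its median shift (0.9 kcal/mol against 1.3 kcal/mol): in eight of ten counted steps the barrier shifts the same way, by +0.4 kcal/mol at one end and +2.2 kcal/mol at the other. With this step's own numbers the rule reads 15.9 kcal/mol plus 1.3 kcal/mol, or 17.2 kcal/mol, and the calculation in the conductor-like model of acetonitrile has 18.0 kcal/mol; the two lie 0.8 kcal/mol apart, inside the margin; with nothing added the gap would be 2.1 kcal/mol.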